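`O=c1o[cH:3][c:1](C(F)(F)F)[cH:5][cH:9]1.[CH:6]#[CH:7]>>O=C1O[C@@H:3]2[C:1](C(F)(F)F)=[CH:5][C@H:9]1[CH:6]=[CH:7]2`

`O=c1o[cH:3][c:1](C(F)(F)F)[cH:5][cH:9]1.FC(F)[C:7]#[CH:6]>>O=C1O[C@H:3]2[C:1](C(F)(F)F)=[CH:5][C@@H:9]1[CH:6]=[C:7]2C(F)F`

The pair shown is made of two reactions of a single class: each time, from left to right as drawn, a Diels-Alder reaction of a 2-pyrone with an alkyne.

Note to self: one change between the two structures, and it is the group on C7, a hydrogen in the hydrogen member and a difluoromethyl group in the difluoromethyl member. Left-hand side, in each member: the pyrone plus the alkyne C6-C7. The pyrone is a six-membered ring made of the carbonyl carbon, the ring oxygen, C3, C1, C5 and C9, with a trifluoromethyl group on C1. Right-hand side, in each member: one bridged molecule. C3 and C9 are linked by three bridges of two atoms each: C1 and C5; C7 and C6; the ring oxygen and the carbonyl carbon.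

Bond changes are the same for both members. Two bonds form, C9-C6 and C3-C7, and nothing drawn breaks. C5-C1 rises to a double bond. C9-C5 and C1-C3 each drop to a single bond. C6-C7 is a triple bond on the left and a double bond on the right.

Now the changed group. On the left it stands directly on C7, an atom whose bonds change. On the right it stands on that same atom, which now carries the new bond to C3 and the double bond to C6.

At neither level is a structure relaxed again: reactants and products stand as optimised at B3LYP-D3(BJ)/def2-SVP; both reaction energies are defined alike: the difference between the separate, relaxed molecules of the two sides, with the left-hand side subtracted; lower means further towards the negative; at 1.0 kcal/mol or less apart, two reaction energies are too close to call; the four reaction energies are electronic energies, computed for the gas phase.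

The hydrogen member's reaction energy at B3LYP/def2-SVP amounts to -33.5 kcal/mol, the difluoromethyl member's to -35.4 kcal/mol, so that the difluoromethyl member lies 1.9 kcal/mol lower.

At B3LYP-D3(BJ)/def2-SVP, -39.7 kcal/mol is computed as the reaction energy of the hydrogen member, -43.3 kcal/mol as that of the difluoromethyl member; the difference comes to 3.6 kcal/mol, and the lower value belongs to the difluoromethyl member.

Subtracting the hydrogen member's reaction energy from the difluoromethyl member's gives the energy of a formal exchange: the difluoromethyl member's reaction forwards, the hydrogen member's backwards.

The shifts from B3LYP/def2-SVP to B3LYP-D3(BJ)/def2-SVP are -6.2 kcal/mol (the hydrogen member) and -7.9 kcal/mol (the difluoromethyl member); that takes the difference from -1.9 kcal/mol to -3.6 kcal/mol: a change of 1.7 kcal/mol.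

In this class, where 550 pairs of 320 reactions are counted, the median shift of a reaction energy is 8.9 kcal/mol in size, the median change of a difference 1.2 kcal/mol; eight in ten differences change by 2.3 kcal/mol or less; a lower member can be named at B3LYP/def2-SVP in 433 pairs: at B3LYP-D3(BJ)/def2-SVP the same member is lower in 377, the other in 4, and the call is too close in 52; this pair was itself counted for the class.

For one more pair from the class, the difference at B3LYP/def2-SVP is kept as the estimate at B3LYP-D3(BJ)/def2-SVP, with 2.3 kcal/mol either way covering eight cases out of ten; of the 433 ranked pairs the ranking survives in 377; single reaction energies are shifted at least twice as much, 8.9 kcal/mol against 1.2 kcal/mol in the median; what is measured is the change of level, not the error of either level.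

This pair's own difference changes by 1.7 kcal/mol between the two settings, within the rule's 2.3 kcal/mol; the difluoromethyl member stays the lower member, at B3LYP/def2-SVP and at B3LYP-D3(BJ)/def2-SVP.

How often such an estimate holds was counted on some computed cases of the class; for further cases it may hold less often.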